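Bonds to make and break in `FC(F)[C:4]#[N+:1][S-:2].C/[CH:9]=[N:7]/c1ccccc1>>C[C@@H:9]1[S:2][N:1]=[C:4](C(F)F)[N:7]1c1ccccc1`: C4-N7 and S2-C9 are the new ones, and C4-N1 and N7-C9 are the ones that lose bond order as drawn. As drawn, from left to right, this step is a 1,3-dipolar cycloaddition of a nitrile sulfide to an imine. On the left stand two molecules. In `FC(F)[C:4]#[N+:1][S-:2]` the reacting stretch is C4, N1 and S2, with a triple bond between C4 and N1; N1 carries the formal plus charge, and S2, at the end of the chain, carries the formal minus charge. C4 bears the difluoromethyl group. In `C/[CH:9]=[N:7]/c1ccccc1` the reacting unit is the double bond between N7 and C9. N7 bears a phenyl ring, and C9 bears a methyl group and a hydrogen. On the right stands one molecule, `C[C@@H:9]1[S:2][N:1]=[C:4](C(F)F)[N:7]1c1ccccc1`, a neutral five-membered ring made of S2, N1, C4, N7 and C9. C4-N7 forms, joining the carbon end of the chain to the imine nitrogen. S2-C9 forms, joining the sulfur end to the imine carbon, and that closes the ring. N7-C9 drops to a single bond. C4-N1 is drawn triple on the left and double on the right. No bond breaks outright in the drawing, and both formal charges are gone. C9 is a stereocentre in the product, with its configuration drawn as one definite hand. Throughout this class two molecules become one; the two reaction energies told here are taken between the separate, relaxed molecules of the two sides, as the product side's energy less the reactant side's; the level is B3LYP-D3(BJ)/def2-SVP in the gas phase, for geometries and harmonic frequencies too. This step's reaction energy is -47.7 kcal/mol in electronic energy and -44.0 kcal/mol with zero-point energy: a correction of +3.7 kcal/mol. Every vibration keeps some energy even at absolute zero, its zero-point energy; where two molecules join, part of their translation and rotation turns into new vibrations, which add to the product side's zero-point energy. Whatever the class, over 22,029 computed steps in which two molecules become one, the largest with 28 non-hydrogen atoms, +4.5 kcal/mol is the median correction, and from +3.4 kcal/mol to +5.6 kcal/mol lie four in five; where no class is known, add 4.5 kcal/mol to the electronic reaction energy and keep a margin of 1.1 kcal/mol. That count is mostly of cycloadditions, though, and a whole class of any kind can lie outside its margin. Counting this class alone, 69 steps give a median correction of +3.9 kcal/mol, four in five between +3.4 kcal/mol and +4.7 kcal/mol; this step's own correction lies inside that range. On a further step of the class the estimate of the reaction energy with zero-point energy is its electronic reaction energy plus 3.9 kcal/mol, give or take 0.8 kcal/mol (how far that range reaches from its median); both margins are on the correction between the two kinds of energy, neither on the level's own error. On this step the coarser rule gives -43.2 kcal/mol against -44.0 kcal/mol computed: 0.8 kcal/mol apart, inside the coarser rule's margin of 1.1 kcal/mol. With the class known, -47.7 kcal/mol plus 3.9 kcal/mol comes to -43.8 kcal/mol, which leaves 0.2 kcal/mol to the computed -44.0 kcal/mol, inside the class's margin of 0.8 kcal/mol; of the two the class's rule lands nearer.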